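A hydroxyl group sits on one reacting carbon and an imino group on the other in `N=[C:9]=[N:4][CH2:3]O>>[H]/N=[CH:9]\[N:4]=[CH:3]\O`. The steps classed with this one are steps that start from one molecule, taken from two public data sets and computed anew; they share one pattern of bonds with it: a carbon-hydrogen bond forms, a carbon-hydrogen bond breaks, a carbon-nitrogen single bond becomes a double bond and a carbon-nitrogen double bond becomes a single bond. For the class it counts which bonds change and which of them share an atom, nothing else in the molecule; no member has more than 8 non-hydrogen atoms.

What is the reactant? It is an open chain of five non-hydrogen atoms: an imino nitrogen, C9, N4, C3 and a hydroxyl oxygen. C9 stands between the two nitrogens, with a double bond to each of them, and it bears no hydrogen. N4 also bears no hydrogen. C3 is a saturated carbon with four single bonds: to N4, to the hydroxyl oxygen and to two hydrogens, one of which is H3.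

Which atoms are involved in the change? Both sides hold the same atoms, so the step turns one isomer into another. C3 and C9 are joined through N4, so the carbon that gives up H3 and the carbon that takes it are neighbours of the same nitrogen.

Which bonds change? C3-H3 breaks and C9-H3 forms. C3-N4, drawn single in the reactant, rises to a double bond, and N4-C9 drops to a single bond. At the saddle point, C3, N4, C9 and H3 form a ring of four atoms.

What is new in the product, `[H]/N=[CH:9]\[N:4]=[CH:3]\O`? C9 now bears the former H3 beside its double bond to the imino nitrogen, and C3 bears the hydroxyl group and one hydrogen.

In this class one molecule passes through the saddle point; its barriers here are measured from the minimum at the reactant end of the path, at B3LYP-D3(BJ)/def2-SVP, on that level's own geometries and harmonic frequencies, the gas ideal at 1 atm, 298.15 K. Three terms lead from the electronic barrier to the free energy of activation: zero-point energy, thermal enthalpy, and minus the temperature times the entropy, each as a change. This step's barrier is 63.5 kcal/mol in electronic energy and 62.0 kcal/mol in free energy: a correction of -1.5 kcal/mol. Among 46 steps of this class the correction runs from -4.7 kcal/mol to -2.5 kcal/mol in four cases of five, with -3.7 kcal/mol as its median; the step told here lies over that range. Taking 3.7 kcal/mol off the electronic barrier of each of these steps gave the one in free energy to within 1.2 kcal/mol in at least four cases in five: the margin to keep. Checked on this step itself: 59.8 kcal/mol from the rule, 62.0 kcal/mol from the calculation, a distance of 2.2 kcal/mol, outside the margin.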